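The bonds to be made and broken stand in the labels of the reaction `C[C:5](C)=[CH2:1].N[NH:9][CH2:2]O>>C[CH:5](C)[CH3:1].N/[N:9]=[CH:2]\O`. This step is classed by the bonds that change in it: two carbon-hydrogen bonds form, a carbon-hydrogen bond breaks, a hydrogen-nitrogen bond breaks, a carbon-nitrogen single bond becomes a double bond and a carbon-carbon double bond becomes a single bond; the other members are steps that start from two molecules, taken from a public data set and computed anew, that share this pattern. The sorting looks at the changing bonds and at which of them share an atom, at nothing beyond in the molecules; the members hold up to 10 non-hydrogen atoms. One molecule is isobutene: C5 carries two methyl groups and is joined by its double bond to C1, a methylene end with two hydrogens. The other is a hydrazine with a hydroxymethyl group on one nitrogen: N9 carries an amino group, H9 and C2, and C2 carries a hydroxyl group, H2 and one further hydrogen. Both molecules are neutral. H2 passes from C2 to C5: the C2-H2 bond breaks and the C5-H2 bond forms. H9 passes from N9 to C1: the N9-H9 bond breaks and the C1-H9 bond forms. The two hydrogens come from neighbouring atoms of one molecule and arrive at neighbouring atoms of the other. At the saddle point C5, H2, C2, N9, H9 and C1 make up a ring of six atoms. C2-N9 rises to a double bond, and C1-C5 drops to a single bond. The products are isobutane, with H2 new on C5 and H9 new on C1, and a neutral molecule in which doubly bonded C2 bears the hydroxyl group and one hydrogen, and doubly bonded N9 bears the amino group. Geometries from B3LYP-D3(BJ)/def2-SVP; on them electronic energies in the gas phase, barriers from the separated molecules. This step's barrier reads 32.6 kcal/mol at B3LYP-D3(BJ)/def2-SVP and 44.8 kcal/mol at ωB97M-V/def2-TZVP, a move by +12.2 kcal/mol. That move has a median of +10.6 kcal/mol in its class (62 steps computed alike) and runs from +9.3 kcal/mol to +12.2 kcal/mol in eight of ten: this step lies at the upper edge of that span. What carries over to a next step computed alike is the barrier at B3LYP-D3(BJ)/def2-SVP plus the class's median, with an allowance of 1.6 kcal/mol, as an estimate of the barrier at ωB97M-V/def2-TZVP: of the steps counted, eight of ten or more bear that out. With nothing added this step's barriers at B3LYP-D3(BJ)/def2-SVP and at ωB97M-V/def2-TZVP lie 12.2 kcal/mol apart; the class's median added gives a sum of 43.2 kcal/mol, 1.6 kcal/mol away: within the allowance. This step belongs to the 62 steps counted.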